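On seeing `CC(=O)[CH:5]=[N+:8]=[N-:1].C[C:6](C)=[CH:3]C(=O)C(F)(F)F>>CC(=O)[C@@H:5]1[N:8]=[N:1][C@H:3](C(=O)C(F)(F)F)[C:6]1(C)C`, the forecaster reasoned that the diazo carbon C5 should be the nucleophilic end of the molecule. The step drawn here, read from left to right, is a 1,3-dipolar cycloaddition of a diazo compound to an alkene. Partner A is `CC(=O)[CH:5]=[N+:8]=[N-:1]`, which bears N1, C5 and N8, and partner B is `C[C:6](C)=[CH:3]C(=O)C(F)(F)F`, which bears C3 and C6. What can be read off the drawing comes next. C5 carries the acetyl group and one hydrogen and is bonded to N8, and N8 is bonded to the terminal N1. C3 carries the trifluoroacetyl group and one hydrogen, and its double bond runs to C6, which carries two methyl groups. In the drawn product C5-C6 and N1-C3 are new bonds, and they close a five-membered ring of C5, N8, N1, C3 and C6.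

What would decide the height of the barrier? The forecaster reasoned that the trifluoroacetyl group should make the alkene strongly electron-poor. It reasoned that C6 should carry the largest acceptor coefficient, and that C5 should donate into C6. It argued that the acetyl group on C5 should weaken the nucleophilicity of the dipole. It assumed that the two methyl groups on C6 should exact a price from the approaching C5. The forecaster judged that the trifluoromethyl ketone should largely compensate for the weakened dipole. The forecaster concluded that the barrier should reflect this balance of activation against cost.

How would the two forming bonds compare? The forecaster expected C5-C6 to be the shorter of the two at the transition state. It reasoned that N1-C3 should stay longer because charge building at C3 should spread into the trifluoroacetyl group and the nitrogen end should close later. The forecaster concluded that one bond advanced and the other loose should place the transition state at the centre of the path.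

Each of these claims now needs its own number, and a barrier needs a stated reference. Unless something else is named, barriers are counted from the complex of the two partners and given in electronic energy, in the gas phase, at ωB97M-V/def2-TZVP//B3LYP-D3(BJ)/def2-SVP.

Which pair of frontier orbitals stands closer across the two partners? The gap from the HOMO of partner B to the LUMO of partner A at B3LYP-D3(BJ)/def2-SVP, 5.3 eV, is larger than the gap from the HOMO of partner A to the LUMO of partner B at B3LYP-D3(BJ)/def2-SVP, 4.6 eV. And what must be paid to bend the partners into shape for the encounter? The electronic distortion energy of partner B at B3LYP-D3(BJ)/def2-SVP in the gas phase, 16.2 kcal/mol, is smaller than that of partner A, 23.6 kcal/mol. Against that bill stands an electronic interaction energy of -28.1 kcal/mol between the two distorted partners at the transition state at B3LYP-D3(BJ)/def2-SVP in the gas phase. The climb itself comes to a 24.2 kcal/mol barrier in electronic energy above the complex of the two partners at ωB97M-V/def2-TZVP//B3LYP-D3(BJ)/def2-SVP in the gas phase. The blind forecast of 16.0 kcal/mol for the barrier in electronic energy above the complex of the two partners at ωB97M-V/def2-TZVP//B3LYP-D3(BJ)/def2-SVP in the gas phase came out 8.2 kcal/mol too low. The energy account of the step closes with a -14.1 kcal/mol reaction energy in electronic energy between the minima at the two ends of the path at ωB97M-V/def2-TZVP//B3LYP-D3(BJ)/def2-SVP in the gas phase.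

Next comes the geometry, and the sceptic's question is how close the reacting atoms have really come. The optimised structure has C5-C6 at 2.08 Å at the transition state. The forecast of 2.25 Å for C5-C6 came out 0.17 Å too long. The second new bond appears in that structure as N1-C3 at 2.31 Å. The forecast of 2.65 Å for N1-C3 came out 0.34 Å too long. A length needs a yardstick, and the product supplies one, with C5-C6 at 1.57 Å at the product end of the path and N1-C3 at 1.49 Å.

Distances tell only part of the story, and the next measure needs a definition. By bond order is meant the Wiberg bond order in the IAO basis, by charge the IAO charge, at B3LYP-D3(BJ)/def2-SVP. On this measure the calculation finds C5-C6 with a bond order of 0.47 at the transition state and N1-C3 with a bond order of 0.28. What of the bonds already present in the partners? Here the calculation has C5-N8 with a bond order of 1.17, C6-C3 with a bond order of 1.33 and N8-N1 with a bond order of 2.33.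

Has charge crossed between the partners by this point? Partner A has given up 0.15 e of charge at the transition state, and partner B has taken up 0.15 e of charge at the transition state. Does the path pause anywhere on the way? The path has a single stage. How much of the work on the new bonds is done at the top? C5-C6 has made 50% of its change in bond order at the transition state, and N1-C3 has made 29% of its change in bond order. On average the two forming bonds stand at 39% of their change in bond order. The two bonds are related by a synchronicity of 0.73 at the transition state. One question remains, the place of the transition state along the path. The blind forecast that the transition state would be central does not hold: the transition state is early.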